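I start from what is drawn: `[CH:2]#[N+:1][S-:3].[CH2:5]=[O:7]>>[CH:2]1=[N:1][S:3][O:7][CH2:5]1`. C2 carries one hydrogen and is triply bonded to N1. N1 bears the formal positive charge, and S3, bonded to N1, bears the formal negative charge and carries no other atom. On the other side, C5 carries two hydrogens and O7 is a terminal oxygen, doubly bonded to C5. No substituent stands on any reacting atom. I commit to the bonds. C2-C5 forms. S3-O7 forms. C5-O7 drops to a single bond. C2-N1 is drawn triple on the left and double on the right. The product is a five-membered ring of C2, N1, S3, O7 and C5.

The step drawn here, read from left to right, is a 1,3-dipolar cycloaddition of a nitrile sulfide to a carbonyl group. This way round is computed here as a rival to the other one; whether partners of these two kinds take it in an experiment is not said here.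

The saddle point and the minima on both sides were optimised at B3LYP-D3(BJ)/def2-SVP. Every other level I use is a single point on those geometries. Three questions are open. How high is the barrier at the level of the geometry? How far does that number differ at each other level? What does the reaction energy come to at each?

For the energies, the level is B3LYP-D3(BJ)/def2-SVP in the gas phase and the energies are given in electronic energy, unless something else is named; a barrier is counted from the separated molecules. I begin with the geometry's own number: the step has a 9.6 kcal/mol barrier in electronic energy above the separated molecules at B3LYP-D3(BJ)/def2-SVP in the gas phase. Now the single points, one functional after another, one basis set after another. The first one gives a 13.0 kcal/mol barrier in electronic energy above the separated molecules at B3LYP/6-31G(d)//B3LYP-D3(BJ)/def2-SVP in the gas phase. The next one gives an 11.0 kcal/mol barrier in electronic energy above the separated molecules at B3LYP-D3(BJ)/def2-TZVP//B3LYP-D3(BJ)/def2-SVP in the gas phase. The third one gives a 15.4 kcal/mol barrier in electronic energy above the separated molecules at M06-2X/def2-TZVP//B3LYP-D3(BJ)/def2-SVP in the gas phase.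

Now the other end of the step, the ring against the two starting molecules. I write down a reaction energy in electronic energy between the separate, relaxed molecules of the two sides at B3LYP-D3(BJ)/def2-SVP in the gas phase that comes to -21.7 kcal/mol. Beside it I put a reaction energy in electronic energy between the separate, relaxed molecules of the two sides at B3LYP/6-31G(d)//B3LYP-D3(BJ)/def2-SVP in the gas phase that comes to -20.5 kcal/mol. Then comes a reaction energy in electronic energy between the separate, relaxed molecules of the two sides at B3LYP-D3(BJ)/def2-TZVP//B3LYP-D3(BJ)/def2-SVP in the gas phase that comes to -24.1 kcal/mol. The list closes with a reaction energy in electronic energy between the separate, relaxed molecules of the two sides at M06-2X/def2-TZVP//B3LYP-D3(BJ)/def2-SVP in the gas phase that comes to -28.9 kcal/mol.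

Back to the barrier. How far does each single point stand from the geometry's own level? I keep the same order. Set against B3LYP-D3(BJ)/def2-SVP, B3LYP/6-31G(d)//B3LYP-D3(BJ)/def2-SVP raises the barrier, counted from the separated molecules, by 3.4 kcal/mol, both in electronic energy in the gas phase. Next, set against B3LYP-D3(BJ)/def2-SVP, B3LYP-D3(BJ)/def2-TZVP//B3LYP-D3(BJ)/def2-SVP raises the barrier, counted from the separated molecules, by 1.4 kcal/mol, both in electronic energy in the gas phase. Finally, set against B3LYP-D3(BJ)/def2-SVP, M06-2X/def2-TZVP//B3LYP-D3(BJ)/def2-SVP raises the barrier, counted from the separated molecules, by 5.8 kcal/mol, both in electronic energy in the gas phase.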